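`C/[CH:1]=[N+:2](/C)[O-:4].C[C:5]#[C:9]CC#N`

The question is what happens to the barrier of this nitrone-alkyne cycloaddition when the cyanomethyl group on C9 is exchanged for a 2-furyl group.

Both members start from the nitrone `C/[CH:1]=[N+:2](/C)[O-:4]`, in which C1 carries a methyl group and a hydrogen and is double-bonded to N2, and N2 carries a methyl group and O4. The alkyne partner is `C[C:5]#[C:9]CC#N` in the cyanomethyl member and `C[C:5]#[C:9]c1ccco1` in the 2-furyl member. C5 carries a methyl group in both alkynes. C9 carries the varied group: a chain joined through a saturated carbon in one member, a ring joined directly in the other. The reaction of the cyanomethyl member is drawn as `C/[CH:1]=[N+:2](/C)[O-:4].C[C:5]#[C:9]CC#N>>C[C@@H:1]1[N:2](C)[O:4][C:5](C)=[C:9]1CC#N`. Two bonds form, C1-C9 and O4-C5. The varied group therefore stands on an atom that gains a new bond.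

The forecaster reasoned that the 2-furyl ring would be conjugated with the triple bond and would spread the alkyne's frontier orbitals over the ring. That spread should improve overlap with the nitrone in either direction of electron flow. The forecaster expected this conjugation to stay in place in the developing alkene at the transition state. The forecaster thought that the cyano group would pull electrons inductively across the saturated carbon. It reasoned that the cyanomethyl group would behave as a slightly electron-poor alkyl substituent. The forecaster concluded that the 2-furyl member would have the lower barrier; it guessed the size of the gap as well.

What follows is electronic energy at ωB97M-V/def2-TZVP on geometries from B3LYP-D3(BJ)/def2-SVP in the gas phase, with each barrier counted from the separated molecules, wherever nothing else is named. As to the direction of the effect, the blind forecast that the 2-furyl member would have the lower barrier holds: the barrier in electronic energy above the separated molecules at ωB97M-V/def2-TZVP//B3LYP-D3(BJ)/def2-SVP in the gas phase for the cyanomethyl member, 13.2 kcal/mol, is higher than that for the 2-furyl member, 11.9 kcal/mol. The barrier in electronic energy above the separated molecules at ωB97M-V/def2-TZVP//B3LYP-D3(BJ)/def2-SVP in the gas phase of the 2-furyl member lies 1.3 kcal/mol below that of the cyanomethyl member. The blind forecast of 2.0 kcal/mol for the gap by which the 2-furyl member would lie below the other, both barriers taken in electronic energy above the separated molecules at ωB97M-V/def2-TZVP//B3LYP-D3(BJ)/def2-SVP in the gas phase, came out 0.7 kcal/mol too large, which counts as a hit.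

Next come the two transition states, in each of which the reacting atoms form a ring of five atoms. The bond to ask about is C1-C9, which forms at the atom bearing the varied group; O4-C5, at the methyl-bearing end of the alkyne, comes then. By bond order is meant the Wiberg bond order in the IAO basis, by charge the IAO charge, at B3LYP-D3(BJ)/def2-SVP. Set side by side, the two members are about the same in the share of its change in bond order that C1-C9 has made, the share of its change in bond order that O4-C5 has made, the charge on C1, the charge on O4, the charge on C9 and the charge on C5, all at the transition state. As for the position along the path, the transition state is early in both members.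

The step ends at the products `C[C:5]1=[C:9](CC#N)[C@H:1](C)[N:2](C)[O:4]1` and `C[C:5]1=[C:9](c2ccco2)[C@@H:1](C)[N:2](C)[O:4]1`. In each, the ring holds C1, N2, O4, C5 and C9, with a double bond between C5 and C9. For these two products, the reaction energy in electronic energy between the separate, relaxed molecules of the two sides at ωB97M-V/def2-TZVP//B3LYP-D3(BJ)/def2-SVP in the gas phase for the cyanomethyl member, -51.5 kcal/mol, and that for the 2-furyl member, -51.7 kcal/mol, are about the same.

Finally, the barrier in electronic energy above the separated molecules at B3LYP-D3(BJ)/def2-SVP in the gas phase for the 2-furyl member, 7.0 kcal/mol, is lower than that for the cyanomethyl member, 8.1 kcal/mol.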